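A: Here is the propanoyl member as drawn: `CCC(=O)c1cccc[c:1]1[O:8]/[C:5](C)=[N:3]/C>>CCC(=O)c1cccc[c:1]1[N:3](C)[C:5](C)=[O:8]`. The ring carbon C1 bears O8, O8 sits on C5, and C5 is double-bonded to N3, which carries a methyl group. C5 carries a methyl group as well. C1-N3 forms and C1-O8 breaks, while O8-C5 rises to a double bond and C5-N3 drops to a single bond. The propanoyl group stands on the ring carbon next to C1.

B: And what is varied?

A: The other member, `C/[N:3]=[C:5](\C)[O:8][c:1]1ccccc1C(F)(F)F`, has a trifluoromethyl group in that same place and the same chain through O8, C5 and N3. The varied group gains and loses no bond of its own. It is a neighbour of C1, the atom where both the forming and the breaking bond end.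

B: What would one expect from the structures alone?

A: The forecaster pictured N3 swinging onto C1 while negative charge built up at C1 and at the ring positions ortho and para to it. It expected the group next to C1 to matter as an acceptor of that charge. It reasoned that the trifluoromethyl group would withdraw through the bonds alone. It reasoned that conjugation through the ketone of the propanoyl group would carry the charge onto its oxygen and would be stronger than induction. It judged that the size of the acyl group and some extra stabilisation of the reactant would offset part of that gain. The forecaster concluded that the propanoyl member would have the lower barrier by a moderate margin. The level is ωB97M-V/def2-TZVP//B3LYP-D3(BJ)/def2-SVP in the gas phase and the energies are given in electronic energy, unless something else is named; a barrier is counted from the reactant at its lowest located minimum. On the ranking of the two members, the blind forecast that the propanoyl member would have the lower barrier holds: the barrier in electronic energy above the reactant at its lowest located minimum at ωB97M-V/def2-TZVP//B3LYP-D3(BJ)/def2-SVP in the gas phase for the propanoyl member, 34.4 kcal/mol, is lower than that for the trifluoromethyl member, 37.5 kcal/mol. The blind forecast of 3.0 kcal/mol for the gap by which the propanoyl member would lie below the other, both barriers taken in electronic energy above the reactant at its lowest located minimum at ωB97M-V/def2-TZVP//B3LYP-D3(BJ)/def2-SVP in the gas phase, came out 0.1 kcal/mol too small, which counts as a hit.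

B: And the two barriers side by side?

A: The barrier in electronic energy above the reactant at its lowest located minimum at ωB97M-V/def2-TZVP//B3LYP-D3(BJ)/def2-SVP in the gas phase of the trifluoromethyl member lies 3.1 kcal/mol above that of the propanoyl member.

B: Now the transition states. Start with C1-N3, the new bond.

A: By bond order is meant the Wiberg bond order in the IAO basis, at B3LYP-D3(BJ)/def2-SVP. The two members are about the same in the C1-N3 distance and the share of its change in bond order that C1-N3 has made, all at the transition state.

B: And C1-O8, the bond that breaks?

A: C1-O8 at the transition state of the propanoyl member, 1.57 Å, is shorter than that bond at the transition state of the trifluoromethyl member, 1.64 Å, and the share of its change in bond order that C1-O8 has made at the transition state of the propanoyl member, 29%, is smaller than that at the transition state of the trifluoromethyl member, 36%.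

B: Which of the two bonds is further along in each member?

A: C1-N3 is further along than C1-O8 at the transition state of the propanoyl member, and at the transition state of the trifluoromethyl member, C1-N3 is further along than C1-O8. The transition state is central in both members.

B: Where does each step end?

A: The products are `CCC(=O)c1cccc[c:1]1[N:3](C)[C:5](C)=[O:8]` and `C[C:5](=[O:8])[N:3](C)[c:1]1ccccc1C(F)(F)F`, where N3 bears the ring and C5 carries O8 as a carbonyl oxygen. The reaction energy in electronic energy between the separate, relaxed molecules of the two sides at ωB97M-V/def2-TZVP//B3LYP-D3(BJ)/def2-SVP in the gas phase for the trifluoromethyl member, -16.3 kcal/mol, is higher than that for the propanoyl member, -18.9 kcal/mol.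

B: Does the C1-O8 distance at the transition state go along with the barrier in this pair?

A: In this pair the lower barrier in electronic energy above the reactant at its lowest located minimum at ωB97M-V/def2-TZVP//B3LYP-D3(BJ)/def2-SVP in the gas phase goes with the shorter C1-O8 distance at the transition state.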